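I start with what is drawn: `CN(C)[C:8](=[CH2:6])[O:2][CH2:9]/[CH:1]=[CH:5]/C(F)(F)F`. C8 carries a dimethylamino group, the methylene end C6 and the oxygen O2. O2 is bonded to the methylene C9. C9 is joined to C1, and C1 is double-bonded to C5. C5 bears the trifluoromethyl group. I count the chain C6, C8, O2, C9, C1, C5: six atoms, and its two ends can meet.

I commit to the bond changes. C6-C5 forms. O2-C9 breaks. C8-O2 rises to a double bond, and C9-C1 rises to a double bond. C6-C8 drops to a single bond, and C1-C5 drops to a single bond. I arrive at `CN(C)[C:8]([CH2:6][C@@H:5](C(F)(F)F)[CH:1]=[CH2:9])=[O:2]`, an amide with a vinyl group next to the carbon that holds the trifluoromethyl group. At the transition state the reacting atoms form a ring of six atoms, in a boat shape.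

How high, judged from the structures alone? The forecaster reasoned that the dimethylamino group would make C6 electron-rich and would speed bond formation to C5. It thought that the trifluoromethyl group would make C5 electron-poor and should help that attack. The forecaster expected the boat to suffer from eclipsing between the two fragments, so it guessed a barrier above that of a chair path. For the reaction energy, the forecaster argued that the loss of O2-C9 should be repaid by a strong amide carbonyl, so it expected a strongly exothermic step.

Now I need a convention: energies are given in electronic energy at ωB97M-V/def2-TZVP//B3LYP-D3(BJ)/def2-SVP in the gas phase, unless something else is named, and a barrier is counted from the reactant at its lowest located minimum. For the boat saddle point I get a barrier of 27.7 kcal/mol in electronic energy above the reactant at its lowest located minimum at ωB97M-V/def2-TZVP//B3LYP-D3(BJ)/def2-SVP in the gas phase. On the height of the climb, the blind forecast of 29.0 kcal/mol for the barrier in electronic energy above the reactant at its lowest located minimum at ωB97M-V/def2-TZVP//B3LYP-D3(BJ)/def2-SVP in the gas phase lies 1.3 kcal/mol over the calculated value and counts as a hit. The blind forecast of -21.0 kcal/mol for the reaction energy in electronic energy between the separate, relaxed molecules of the two sides at ωB97M-V/def2-TZVP//B3LYP-D3(BJ)/def2-SVP in the gas phase lies 13.2 kcal/mol over the calculated value.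

Next I go through the kinds of energy. With zero-point energy the same saddle point has a barrier of 26.7 kcal/mol in electronic energy with zero-point energy above the reactant at its lowest located minimum at ωB97M-V/def2-TZVP//B3LYP-D3(BJ)/def2-SVP in the gas phase. As for enthalpy, going from electronic energy to enthalpy at B3LYP-D3(BJ)/def2-SVP in the gas phase lowers the barrier, counted from the reactant at its lowest located minimum, by 1.4 kcal/mol. The harmonic free energy comes out as a barrier of 28.2 kcal/mol in free energy (harmonic, 1 atm) above the reactant at its lowest located minimum at ωB97M-V/def2-TZVP//B3LYP-D3(BJ)/def2-SVP in the gas phase. The treatment after Grimme places each vibration's entropy between that of a harmonic oscillator and that of a free rotor, closer to the rotor the softer the vibration, while zero-point energy and enthalpy stay harmonic. Treated that way, the step has a barrier of 27.6 kcal/mol in free energy (low modes after Grimme, 1 atm) above the reactant at its lowest located minimum at ωB97M-V/def2-TZVP//B3LYP-D3(BJ)/def2-SVP in the gas phase. At the other standard state it is a barrier of 27.6 kcal/mol in free energy (low modes after Grimme, 1 M) above the reactant at its lowest located minimum at ωB97M-V/def2-TZVP//B3LYP-D3(BJ)/def2-SVP in the gas phase.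

Last, I keep the geometries and change the level: on the geometries optimised at B3LYP-D3(BJ)/def2-SVP, the saddle point's and those of the minima on both sides, the barrier in electronic energy above the reactant at its lowest located minimum in the gas phase comes to 21.0 kcal/mol at B3LYP-D3(BJ)/def2-SVP, 24.1 kcal/mol at B3LYP/6-31G(d), 21.8 kcal/mol at B3LYP-D3(BJ)/def2-TZVP, 27.3 kcal/mol at M06-2X/6-311+G(d,p) and 27.7 kcal/mol at ωB97M-V/def2-TZVP. One shift against the geometry's own level I note: set against B3LYP-D3(BJ)/def2-SVP, M06-2X/6-311+G(d,p)//B3LYP-D3(BJ)/def2-SVP raises the barrier, counted from the reactant at its lowest located minimum, by 6.3 kcal/mol, both in electronic energy in the gas phase.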